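In `[CH2:5]=[CH:3][O:8][CH2:6][C:4](=[CH2:7])COC` the ether oxygen O8 joins a vinyl group, C3 and C5, to the methylene carbon C6. C6 hangs on C4, which carries the terminal methylene C7 and, as its remaining substituent, a methoxymethyl group. The labelled reactant is `COC[C:4]([CH2:6][O:8][CH:3]=[CH2:5])=[CH2:7]`.

Which bonds must change to reach `[CH2:6]=[C:4]([CH2:7][CH2:5][CH:3]=[O:8])COC`? C5-C7 forms and O8-C6 breaks. C3-O8 rises to a double bond and C6-C4 rises to a double bond. C5-C3 drops to a single bond and C4-C7 drops to a single bond. The reacting atoms form a ring of six atoms at the transition state, and its shape is a boat.

How high would one place the climb from the structures alone? The forecaster reasoned that a boat should cost more than a chair because the two pi fragments eclipse and the terminal carbons overlap poorly. It reasoned that nothing in an open-chain molecule would pull the boat ahead. The methoxymethyl group on the central allyl carbon was expected to matter only through a small inductive effect. The forecaster concluded that the barrier should be the chair's value plus a boat penalty.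

What of the energy of reaction? The forecaster argued that trading a vinyl ether linkage and a carbon-carbon double bond for a carbonyl group and a new carbon-carbon single bond should release energy. It mistakenly thought that the doubly substituted product alkene would add some stability, though the reactant's C4-C7 alkene is already doubly substituted.

A convention comes before any energy: unless something else is named, an energy here is an electronic energy at ωB97M-V/def2-TZVP on geometries from B3LYP-D3(BJ)/def2-SVP in the gas phase, and a barrier is counted from the reactant at its lowest located minimum.

Counted in that way, the saddle point has a barrier in electronic energy above the reactant at its lowest located minimum at ωB97M-V/def2-TZVP//B3LYP-D3(BJ)/def2-SVP in the gas phase that comes to 36.7 kcal/mol. On the height of the climb, the blind forecast of 35.0 kcal/mol for the barrier in electronic energy above the reactant at its lowest located minimum at ωB97M-V/def2-TZVP//B3LYP-D3(BJ)/def2-SVP in the gas phase came out 1.7 kcal/mol too low, which counts as a hit.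

From where else can the count start? Following the path back from the saddle point leads to a minimum of its own, and from there the calculation finds a barrier in electronic energy above the minimum at the reactant end of the path at ωB97M-V/def2-TZVP//B3LYP-D3(BJ)/def2-SVP in the gas phase that comes to 35.8 kcal/mol.

What do other levels make of the same geometries? Keeping the structures of the saddle point and of the minima on both sides as B3LYP-D3(BJ)/def2-SVP gave them, the barrier in electronic energy above the reactant at its lowest located minimum in the gas phase is 30.9 kcal/mol at B3LYP-D3(BJ)/def2-SVP, 29.1 kcal/mol at B3LYP-D3(BJ)/6-31G(d), 32.7 kcal/mol at PBE0-D3(BJ)/def2-TZVP, 36.5 kcal/mol at ωB97X-D/def2-TZVP and 36.7 kcal/mol at ωB97M-V/def2-TZVP. Set against the geometry's own level, going from B3LYP-D3(BJ)/def2-SVP to B3LYP-D3(BJ)/6-31G(d)//B3LYP-D3(BJ)/def2-SVP, in electronic energy in the gas phase, lowers the barrier, counted from the reactant at its lowest located minimum, by 1.9 kcal/mol. For the next functional, going from B3LYP-D3(BJ)/def2-SVP to PBE0-D3(BJ)/def2-TZVP//B3LYP-D3(BJ)/def2-SVP, in electronic energy in the gas phase, raises the barrier, counted from the reactant at its lowest located minimum, by 1.7 kcal/mol. Then, going from B3LYP-D3(BJ)/def2-SVP to ωB97X-D/def2-TZVP//B3LYP-D3(BJ)/def2-SVP, in electronic energy in the gas phase, raises the barrier, counted from the reactant at its lowest located minimum, by 5.6 kcal/mol.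

Where does the product lie? The two sides are separated by a -19.0 kcal/mol reaction energy in electronic energy between the separate, relaxed molecules of the two sides at ωB97M-V/def2-TZVP//B3LYP-D3(BJ)/def2-SVP in the gas phase. The blind forecast of -19.0 kcal/mol for the reaction energy in electronic energy between the separate, relaxed molecules of the two sides at ωB97M-V/def2-TZVP//B3LYP-D3(BJ)/def2-SVP in the gas phase came out exactly right, which counts as a hit.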